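Which bonds have to be made and broken in `C[C:9](=[O:6])[CH:1]=[C:8]=[O:7].FC[C:10]#[CH:4]>>C[c:9]1[o:6][c:10](CF)[cH:4][c:8](=[O:7])[cH:1]1`?

As drawn, from left to right, this step is a [4+2] cycloaddition of an alpha-oxoketene with an alkyne to a 4H-pyran-4-one.

Start with the two that are new. O6-C10 forms between the ketone oxygen of the first molecule and the substituted alkyne carbon of the second, and C8-C4 forms between the ketene carbon and the alkyne carbon that carries hydrogen. Each pair of atoms bonded on the left is still bonded on the right; what is given up are parts of multiple bonds. O6-C9, the ketone double bond, drops to a single bond. C1-C8, the carbon-carbon double bond of the ketene, drops to a single bond. C10-C4, the triple bond, drops to a double bond. C9-C1, a single bond on the left, rises to a double bond.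

On the left stand two molecules. The first is a chain of four carbons: a methyl group on the ketone carbon C9, then C1 with one hydrogen, then the ketene carbon C8 with O7 as its oxygen. The second is a terminal alkyne with a fluoromethyl group on C10. On the right stands one molecule, a six-membered ring of five carbons and O6, with O7 as a carbonyl oxygen on C8, across the ring from O6.

A reaction energy here is the product side's energy less the reactant side's, taken between the separate, relaxed molecules of the two sides; the level is B3LYP-D3(BJ)/def2-SVP in the gas phase, for geometries and harmonic frequencies too; throughout this class two molecules become one. This step has an electronic reaction energy of -65.7 kcal/mol; with zero-point energy it stands at -60.1 kcal/mol: a correction of +5.6 kcal/mol. Zero-point energy is what vibrations hold even at absolute zero; one molecule made from two has more vibrations than the two had together. Whatever the class, over 22,029 computed steps in which two molecules become one, the largest with 28 non-hydrogen atoms, the middle one of the corrections is +4.5 kcal/mol; four in five stay between +3.4 kcal/mol and +5.6 kcal/mol; for a similar step of a class not counted here: add 4.5 kcal/mol to its electronic reaction energy; margin 1.1 kcal/mol. That count is mostly of cycloadditions, though, and a whole class of any kind can lie outside its margin. The 277 steps counted for this class have their median correction at +5.6 kcal/mol, and four in five of the corrections lie between +5.1 kcal/mol and +6.2 kcal/mol; this step's own correction lies inside that range. The class's rule gives a further step's reaction energy with zero-point energy as its electronic reaction energy plus 5.6 kcal/mol, give or take 0.6 kcal/mol, that range's farthest reach from its median; such a margin covers the correction alone and says nothing of how accurate either reaction energy is. Worked on this step, the rule by the count of molecules gives -61.2 kcal/mol; computed: -60.1 kcal/mol; 1.1 kcal/mol apart, inside the count's margin of 1.1 kcal/mol. The class's rule on this step: -65.7 kcal/mol plus 5.6 kcal/mol gives -60.1 kcal/mol, which is the computed value to the tenth; of the two the class's rule lands nearer.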